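Start with what the forecaster could see: the drawn structures and the list of bonds that change. What could it not see? Any number from the calculation, energy or distance. Here is the step: `C/[C:7]([N:8]=[N+:2]=[N-:5])=[N:1]\C1CCC1>>C[c:7]1[n:8][n:2][n:5][n:1]1C1CCC1`. The step drawn here, read from left to right, is an azide-tetrazole ring closure.

Read the left side with me. C7 carries a methyl group and a double bond to N1, and N1 carries the cyclobutyl group. The azide chain runs from C7 through N8 and N2 to the end atom N5. On the right side you see a five-membered ring, with the methyl group and the cyclobutyl group on neighbouring ring atoms. Which bond forms? N1-N5, the one new bond drawn.

How would you reason from there? The forecaster pictured N1 attacking N5 with its lone pair. It reasoned that the main cost should lie in bending the azide chain and bringing these two atoms close. It expected the closure to release a lot of energy, and it inferred that the transition state should look like the reactant. The N1-N5 distance should still be long at that point, with the azide chain only partly bent. The forecaster guessed three things from this: a value for the barrier, a value for the N1-N5 distance at the transition state, and an early position along the path.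

Now to the calculation. From here on, the level is ωB97M-V/def2-TZVP//B3LYP-D3(BJ)/def2-SVP in the gas phase and the energies are given in enthalpy, unless something else is named; a barrier is counted from the reactant at its lowest located minimum. How high is the climb? The calculation gives a barrier of 12.7 kcal/mol in enthalpy above the reactant at its lowest located minimum at ωB97M-V/def2-TZVP//B3LYP-D3(BJ)/def2-SVP in the gas phase. The blind forecast of 17.0 kcal/mol for the barrier in enthalpy above the reactant at its lowest located minimum at ωB97M-V/def2-TZVP//B3LYP-D3(BJ)/def2-SVP in the gas phase was 4.3 kcal/mol too high. Comparing the two sides of the step, you arrive at a reaction energy in enthalpy between the separate, relaxed molecules of the two sides at ωB97M-V/def2-TZVP//B3LYP-D3(BJ)/def2-SVP in the gas phase that comes to -22.3 kcal/mol. And how does the path run? The path runs in one stage.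

Next, the new bond. The optimised structure has an N1-N5 distance of 2.19 Å at the transition state. The forecast of 2.05 Å for N1-N5 was 0.14 Å too short, which counts as a hit. Follow the path on and you reach an N1-N5 distance of 1.35 Å at the product end of the path.

The bond orders are of Wiberg's kind, in the IAO basis and the charges are IAO charges, at B3LYP-D3(BJ)/def2-SVP. Take the two atoms that meet. The path starts from N1 with a charge of -0.34 e at the reactant end of the path and N5 with a charge of -0.13 e. You then find N1 with a charge of -0.26 e at the transition state and N5 with a charge of -0.08 e.

How far has the new bond come at the transition state? N1-N5 has made 24% of its change in bond order, with a bond order of 0.33 for N1-N5. The other changing bonds stand at a bond order of 1.11 for C7-N8, a bond order of 1.74 for N1-C7 and a bond order of 2.21 for N2-N5. The blind forecast that the transition state would be early holds: the transition state is early.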